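`C[C:7]1(C)[C:5](=O)[NH:9][C:1]1=O`

The bonds that change lie in a ring of four atoms, C7, C5, N9 and C1, and these same atoms form the ring of the reacting atoms at the saddle point. In the reactant `C[C:7]1(C)[C:5](=O)[NH:9][C:1]1=O` the carbon C7 carries two methyl groups and is bonded to both carbonyl carbons, C5 and C1, while the nitrogen N9, which bears one hydrogen, joins those two carbons on the other side. The products are `C[C:7](C)=[C:5]=O` and `O=[C:1]=[NH:9]`. To reach them, C7-C1 breaks and N9-C5 breaks. In the same step C7-C5 rises to a double bond and N9-C1 rises to a double bond, so each fragment leaves with a carbon that holds two double bonds, one of them to its oxygen. Each carbonyl carbon thus keeps one ring neighbour and gives up the other. The whole step reads `C[C:7]1(C)[C:5](=O)[NH:9][C:1]1=O>>C[C:7](C)=[C:5]=O.O=[C:1]=[NH:9]`.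

The saddle point and the minima on both sides of it were optimised at B3LYP-D3(BJ)/def2-SVP in the gas phase; every other level enters as a single point on those structures. Two questions are open. How high is the barrier for opening this ring at the level of the geometries? How far does that number differ when the other two levels are applied to the same structures?

For what comes next, energies are given in electronic energy at B3LYP-D3(BJ)/def2-SVP in the gas phase, unless something else is named, and a barrier is counted from the minimum at the reactant end of the path. The ring opening has a barrier of 50.5 kcal/mol in electronic energy above the minimum at the reactant end of the path at B3LYP-D3(BJ)/def2-SVP in the gas phase. Next comes the level that carries the same basis set, for which the calculation finds a barrier of 51.1 kcal/mol in electronic energy above the minimum at the reactant end of the path at B3LYP/def2-SVP//B3LYP-D3(BJ)/def2-SVP in the gas phase. The third level yields a barrier of 49.8 kcal/mol in electronic energy above the minimum at the reactant end of the path at ωB97M-V/def2-TZVP//B3LYP-D3(BJ)/def2-SVP in the gas phase.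

The reaction energies answer a separate question: where do the two separated fragments lie relative to the ring? The level of the geometries assigns the step a reaction energy of 25.1 kcal/mol in electronic energy between the minima at the two ends of the path at B3LYP-D3(BJ)/def2-SVP in the gas phase. The second level returns a reaction energy of 24.2 kcal/mol in electronic energy between the minima at the two ends of the path at B3LYP/def2-SVP//B3LYP-D3(BJ)/def2-SVP in the gas phase. The third level has a reaction energy of 25.8 kcal/mol in electronic energy between the minima at the two ends of the path at ωB97M-V/def2-TZVP//B3LYP-D3(BJ)/def2-SVP in the gas phase.

The shifts of the barrier are taken in the same order of levels. Set against B3LYP-D3(BJ)/def2-SVP, B3LYP/def2-SVP//B3LYP-D3(BJ)/def2-SVP moves the barrier, counted from the minimum at the reactant end of the path, by 0.6 kcal/mol, which counts as about the same, both in electronic energy in the gas phase. Set against B3LYP-D3(BJ)/def2-SVP, ωB97M-V/def2-TZVP//B3LYP-D3(BJ)/def2-SVP moves the barrier, counted from the minimum at the reactant end of the path, by 0.7 kcal/mol, which counts as about the same, both in electronic energy in the gas phase.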